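The bonds to be made and broken are read from the drawing: `Fc1ccccc1[C:4]#[N+:1][S-:9].C[C:3]#[C:7]Br>>C[c:3]1[s:9][n:1][c:4](-c2ccccc2F)[c:7]1Br`. The step drawn here, read from left to right, is a 1,3-dipolar cycloaddition of a nitrile sulfide to an alkyne. Two bonds form, C4-C7 and S9-C3, and the drawing marks none as broken outright. C4-N1 and C7-C3 are each triple bonds in the reactants and ring bonds in the product. The nitrile sulfide is a chain of three atoms, C4, N1 and S9, with a formal positive charge on N1 and a formal negative charge on S9. C4 carries a phenyl ring with a fluorine atom ortho to the point of attachment. In the alkyne, C3 bears a methyl group and C7 bears a bromine atom. The bromine-bearing carbon is the one that bonds to the aryl-bearing C4, and the methyl-bearing carbon is the one that bonds to sulfur. The product is an isothiazole, a five-membered ring of S9, N1, C4, C7 and C3, and it carries no formal charges. Barriers are told in electronic energy, at B3LYP-D3(BJ)/def2-SVP; every structure stays as optimised in the gas phase; a solvent model changes the energy alone; every barrier is taken from the separated molecules. For this step a barrier of 8.8 kcal/mol in the gas phase stands beside one of 10.9 kcal/mol in a conductor-like polarizable continuum model of acetonitrile; the shift with the change of medium is +2.1 kcal/mol. In the class as counted, 413 steps, this change of medium moves the barrier by +2.5 kcal/mol in the median; +1.9 kcal/mol to +3.8 kcal/mol covers eight of ten steps; this step, itself counted, lies within that span. For a further step that belongs to this class, the class's rule gives that step's barrier in the conductor-like model of acetonitrile as the one in the gas phase plus 2.5 kcal/mol, plus or minus 1.3 kcal/mol (so far does the span reach from its median); the margin is on the shift alone, not on how true the continuum model is; the margin of this class is larger than half of its median shift (1.3 kcal/mol against 2.5 kcal/mol): in eight of ten counted steps the barrier shifts the same way, by +1.9 kcal/mol at one end and +3.8 kcal/mol at the other. Worked through for this step, 8.8 kcal/mol plus 2.5 kcal/mol equals 11.3 kcal/mol; computed in the conductor-like model of acetonitrile, the barrier is 10.9 kcal/mol; the gap, 0.4 kcal/mol, lies inside the margin; the barrier in the gas phase, left as it is, lies 2.1 kcal/mol from the value computed in the conductor-like model of acetonitrile.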